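`CC(C)/[CH:7]=[S+:3]/[O-:5].C1CC1[CH:9]=[CH2:1]>>CC(C)[C@H:7]1[S:3][O:5][C@H:9](C2CC2)[CH2:1]1`

`CC(C)/[CH:7]=[S+:3]/[O-:5].C1CC([CH:9]=[CH2:1])C1>>CC(C)[C@@H:7]1[S:3][O:5][C@@H:9](C2CCC2)[CH2:1]1`

One class holds both reactions shown: taken from left to right as drawn, either one is a 1,3-dipolar cycloaddition of a sulfine (a thiocarbonyl oxide) to an alkene.

The cyclopropyl member and the cyclobutyl member share one sulfine on the left-hand side: C7, bearing an isopropyl group and one hydrogen, is double-bonded to S3, which carries a formal positive charge, and S3 is singly bonded to O5, which carries a formal negative charge. Beside it on the left-hand side stands an alkene with a methylene end at C1 and a double bond between C1 and C9. The right-hand side of each reaction is one neutral molecule, a saturated ring of five atoms running C7, S3, O5, C9, C1. Its new bonds are C7-C1 and O5-C9. C7-S3 drops to a single bond, and so does C1-C9; the formal charges on S3 and O5 are gone. The one group that is changed is the substituent on C9: a ring of three carbons in the cyclopropyl member, a ring of four carbons in the cyclobutyl member. On the left-hand side that group is attached directly to the alkene carbon C9; on the right-hand side it is attached directly to the ring carbon C9, whose neighbours in the ring are O5 and C1. The group therefore sits on an atom whose bonds change.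

The four reaction energies are computed at B3LYP-D3(BJ)/def2-SVP for the gas phase; a difference of 1.0 kcal/mol or less is too close to call; above that, the lower reaction energy is the more negative or less positive one; either member's reaction energy is a difference between the separate, relaxed molecules of the two sides: right-hand side less left-hand side; structures are not part of the comparison: reactants and products are those of B3LYP-D3(BJ)/def2-SVP, and so are the harmonic frequencies; the conditions behind a free energy are an ideal gas at 1 atm for each molecule, and 298.15 K; where two molecules become one, the free motion of two is traded for vibration in one, and the entropy so lost puts the reaction energy in free energy above the electronic one.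

For the reaction energy in electronic energy the calculation returns -45.3 kcal/mol for the cyclopropyl member and -46.8 kcal/mol for the cyclobutyl member; the two differ by 1.5 kcal/mol, with the cyclobutyl member the lower.

The cyclopropyl member's reaction energy in free energy amounts to -26.6 kcal/mol, the cyclobutyl member's to -28.3 kcal/mol: a difference of 1.7 kcal/mol, and the cyclobutyl member lies lower.

The difference, the cyclobutyl member's reaction energy less the cyclopropyl member's, is what a formal exchange would cost or give: the cyclobutyl member's reaction forwards together with the cyclopropyl member's backwards.

The step from electronic energy to free energy changes the reaction energy of the cyclopropyl member by +18.7 kcal/mol and that of the cyclobutyl member by +18.5 kcal/mol; the difference between the two changes by 0.2 kcal/mol, from -1.5 kcal/mol to -1.7 kcal/mol.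

Within the class (480 counted pairs from 376 reactions), this change of the kind of energy shifts a reaction energy by 18.6 kcal/mol and the difference within a pair by 0.5 kcal/mol, median sizes; in eight pairs out of ten the difference changes by at most 1.0 kcal/mol; of 374 pairs with a lower member in electronic energy, that member is still the lower in free energy in 337, the other one in none, and the call is too close in 37; this pair was itself counted.

Looking ahead to the next pair of this class, take the difference in free energy to be its value in electronic energy: within 1.0 kcal/mol of that value eight times out of ten; the ranking is kept in 337 of 374 ranked pairs; the 0.5 kcal/mol of a difference compares with 18.6 kcal/mol for a reaction energy on its own: at least double; the accuracy of the harmonic treatment is not what these counts test.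

Carried over unchanged, this pair's difference would be off by 0.2 kcal/mol, within the 1.0 kcal/mol allowed; in electronic energy as in free energy, the lower reaction energy belongs to the cyclobutyl member.

How often such an estimate holds was counted on some computed cases of the class; for further cases it may hold less often.

The def2-SVP basis is too small for the bonds of oxidised sulfur. On the same geometries the more reliable ωB97M-V/def2-TZVP gives electronic reaction energies of -36.9 kcal/mol for the cyclopropyl member and -37.9 kcal/mol for the cyclobutyl member.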